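The forecaster thought that the aromatic five-membered ring in `C[c:6]1[n:8][n:2][n:9](-c2cccnc2)[n:5]1>>C[C:6]#[N+:5][N-:9]c1cccnc1.[N:8]#[N:2]` would split into two fragments. The step drawn here, read from left to right, is a loss of dinitrogen from a 2,5-disubstituted tetrazole to a nitrile imine.

The ring of the reactant runs through C6, N8, N2, N9 and N5 and closes back on C6. The methyl group stands on C6 and the pyridine ring stands on N9. Two ring bonds break, C6-N8 and N9-N2. No new bond forms between atoms that were apart in the reactant. N8 and N2 stay joined and leave as dinitrogen, while C6, N5 and N9 stay joined in the nitrile imine.

The forecaster reasoned that the barrier would depend on how much aromatic stabilization must be surrendered before the triple bond of dinitrogen and the pi system of the nitrile imine begin to pay back. The forecaster judged that the methyl group on C6 would do little. The forecaster thought that the pyridine ring would matter more. Its electron-poor character should stabilize the negative charge developing on the terminal nitrogen and should lower the barrier somewhat. The forecaster assumed that the loss of a small molecule would lower the free-energy barrier only slightly, since the fragments should still be tethered at the transition state. For the geometry, the forecaster reasoned that C6-N8 should stretch furthest because that bond should start out longer and C6 should rehybridize toward linearity. The forecaster expected N9-N2 to stretch somewhat less. The forecaster argued that the reaction should be close to thermoneutral in enthalpy, and that the ring should resist distortion until both bonds were well extended. The forecaster concluded that the transition state should sit around the midpoint of the path.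

The calculation takes up these questions one at a time, and the energy of the step comes first. Barriers are counted from the minimum at the reactant end of the path; unless something else is named they are given in free energy (harmonic, 1 M), in the gas phase, at ωB97M-V/def2-TZVP//B3LYP-D3(BJ)/def2-SVP. On the geometries optimised at B3LYP-D3(BJ)/def2-SVP, the saddle point's and those of the minima on both sides, the barrier in free energy (harmonic, 1 M) above the minimum at the reactant end of the path in the gas phase comes to 33.7 kcal/mol at B3LYP-D3(BJ)/def2-SVP, 30.5 kcal/mol at B3LYP-D3(BJ)/def2-TZVP, 39.6 kcal/mol at M06-2X/6-311+G(d,p), 44.5 kcal/mol at ωB97X-D/def2-SVP and 41.6 kcal/mol at ωB97M-V/def2-TZVP. The blind forecast of 39.0 kcal/mol for the barrier in free energy (harmonic, 1 M) above the minimum at the reactant end of the path at ωB97M-V/def2-TZVP//B3LYP-D3(BJ)/def2-SVP in the gas phase came out 2.6 kcal/mol too low.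

Going from the gas phase to a conductor-like polarizable continuum model of acetonitrile at B3LYP-D3(BJ)/def2-SVP, in electronic energy, moves the barrier, counted from the minimum at the reactant end of the path, by 0.8 kcal/mol, which counts as about the same. Going from the gas phase to the SMD (solvation model based on density) continuum model of acetonitrile at B3LYP-D3(BJ)/def2-SVP, in electronic energy, raises the barrier, counted from the minimum at the reactant end of the path, by 1.6 kcal/mol.

The geometry of the saddle point is the next question. This structure carries a single imaginary frequency of 439i cm-1. The two ring bonds that break start from C6-N8 at 1.36 Å at the reactant end of the path and N9-N2 at 1.33 Å. The optimised saddle point has C6-N8 at 1.78 Å at the transition state. The forecast of 1.98 Å for C6-N8 came out 0.20 Å too long. The other breaking bond appears in the same structure with N9-N2 at 2.19 Å. The forecast of 1.76 Å for N9-N2 came out 0.43 Å too short. The motion across the saddle point comes next: of the stretching of the two breaking bonds in the imaginary mode, C6-N8 makes up 88%.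

The electrons of the ring are the last question. The bond orders are of Wiberg's kind, in the IAO basis and the charges are IAO charges, at B3LYP-D3(BJ)/def2-SVP. N8 and N2 are the two atoms that leave as dinitrogen. N8 carries a charge of -0.21 e on N8 at the reactant end of the path and then a charge of -0.05 e on N8 at the transition state. N2 carries a charge of -0.10 e on N2 at the reactant end of the path and then a charge of -0.03 e on N2 at the transition state. At the carbon end of the ring, the computed values are a charge of 0.19 e on C6 at the reactant end of the path and then a charge of 0.13 e on C6 at the transition state.

The saddle point has a C6-N8 bond order of 0.53 and an N9-N2 bond order of 0.31 in the two breaking bonds. The two remaining bonds on the list of changes show a C6-N5 bond order of 1.91 and an N2-N8 bond order of 2.52. As for the course of the step, along the path the bonds change in one stage. Along the path N9-N2 changes before C6-N8. Measured by bond order, C6-N8 has made 60% of its change in bond order at the transition state. For the other breaking bond, N9-N2 has made 76% of its change in bond order. The two breaking bonds have made 68% of their change in bond order on average. The blind forecast that the transition state would be central does not hold: the transition state is late.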